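Start with what is drawn. The nitrone `C=CC[N+:1](=[CH2:6])[O-:9]` has an unsubstituted methylene end, C6, doubly bonded to N1, which carries an allyl group and the negatively charged oxygen O9. Its partner `[CH2:8]=[CH:5][N+](=O)[O-]` is an alkene with a nitro group on C5 and a free methylene end at C8. In the product `C=CC[N:1]1[CH2:6][CH2:8][C@@H:5]([N+](=O)[O-])[O:9]1` two new bonds appear: C6-C8 forms and O9-C5 forms. This gives a five-membered ring in which the nitro group stands on the carbon next to the ring oxygen. C6-N1 drops to a single bond, and C8-C5 drops to a single bond too.

How high would the climb be? The forecaster reasoned that the nitro group makes the alkene a good acceptor for the filled orbital of the nitrone. It reasoned that the acceptor orbital is largest at the free methylene end, and it mistook the nitrone carbon for the more nucleophilic terminus of the dipole, which in a nitrone is the oxygen. The forecaster concluded that the pairing as drawn should be the electronically easy one and should carry a low barrier. It expected the allyl group to matter only marginally. For the reaction energy the forecaster argued that two pi bonds are exchanged for two sigma bonds in an unstressed ring, so a strongly negative value was expected, and that the loss of conjugation between nitro group and alkene would be the main price.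

A convention comes before any number: barriers are counted from the separated molecules; unless something else is named they are given in electronic energy, in the gas phase, at ωB97M-V/def2-TZVP//B3LYP-D3(BJ)/def2-SVP. For this endo saddle point, with its ring of five reacting atoms, the calculation finds a 6.1 kcal/mol barrier in electronic energy above the separated molecules at ωB97M-V/def2-TZVP//B3LYP-D3(BJ)/def2-SVP in the gas phase. On the barrier: the blind forecast of 12.0 kcal/mol for the barrier in electronic energy above the separated molecules at ωB97M-V/def2-TZVP//B3LYP-D3(BJ)/def2-SVP in the gas phase was 5.9 kcal/mol too high. The products lie at a -39.7 kcal/mol reaction energy in electronic energy between the separate, relaxed molecules of the two sides at ωB97M-V/def2-TZVP//B3LYP-D3(BJ)/def2-SVP in the gas phase. The blind forecast of -35.0 kcal/mol for the reaction energy in electronic energy between the separate, relaxed molecules of the two sides at ωB97M-V/def2-TZVP//B3LYP-D3(BJ)/def2-SVP in the gas phase was 4.7 kcal/mol too high.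

The same saddle point can be quoted in other kinds of energy. With vibrations at their lowest level included one gets a 7.9 kcal/mol barrier in electronic energy with zero-point energy above the separated molecules at ωB97M-V/def2-TZVP//B3LYP-D3(BJ)/def2-SVP in the gas phase. The enthalpy of activation is the heat content of the saddle point minus that of the starting molecules, thermal motion included. Here it comes out as a 7.2 kcal/mol barrier in enthalpy above the separated molecules at ωB97M-V/def2-TZVP//B3LYP-D3(BJ)/def2-SVP in the gas phase. Next in line is a 20.7 kcal/mol barrier in free energy (harmonic, 1 atm) above the separated molecules at ωB97M-V/def2-TZVP//B3LYP-D3(BJ)/def2-SVP in the gas phase. Treating the soft vibrations differently gives a 21.2 kcal/mol barrier in free energy (low modes after Grimme, 1 atm) above the separated molecules at ωB97M-V/def2-TZVP//B3LYP-D3(BJ)/def2-SVP in the gas phase. Changing the standard state of that last value leads to a 19.3 kcal/mol barrier in free energy (low modes after Grimme, 1 M) above the separated molecules at ωB97M-V/def2-TZVP//B3LYP-D3(BJ)/def2-SVP in the gas phase.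

Finally the method can be changed while the geometries stay fixed: the barrier in electronic energy above the separated molecules in the gas phase, always with the saddle point and the minima on both sides as optimised at B3LYP-D3(BJ)/def2-SVP, comes to -1.2 kcal/mol at B3LYP-D3(BJ)/def2-SVP, 5.3 kcal/mol at B3LYP/6-31G(d), -3.0 kcal/mol at PBE0-D3(BJ)/def2-SVP, 7.0 kcal/mol at ωB97X-D/def2-TZVP and 6.1 kcal/mol at ωB97M-V/def2-TZVP.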